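`COC[C:8]1=[C:6](C(F)(F)F)[C@@H:1]2CC[C@H:5]1[C:7]2=[O:2]`

I start with the carbonyl carbon, C7, the atom that has to leave. It carries O2 and is bonded to C1 and C5, and a chain of two methylene groups also links those two atoms. C1 sits next to C6, which bears the trifluoromethyl group. C5 sits next to C8, which bears the methoxymethyl group, and C6 and C8 share a double bond. Here is the step as drawn: `COC[C:8]1=[C:6](C(F)(F)F)[C@@H:1]2CC[C@H:5]1[C:7]2=[O:2]>>COC[C:8]1=[CH:5]CC[CH:1]=[C:6]1C(F)(F)F.[C-:7]#[O+:2]`.

The step drawn here, read from left to right, is a cheletropic loss of carbon monoxide from a cyclic ketone to a diene.

Reading the two sides against each other, C1-C7 and C5-C7 break, and C7 leaves with O2 as carbon monoxide. C1-C6 rises to a double bond, C8-C5 rises to a double bond, C7-O2 rises to a triple bond, and C6-C8 drops to a single bond.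

What I want from a calculation is one number for the height of this step, and that is where it gets slippery. Which kind of energy is that height given in? How far does the number move once the motion of the atoms is counted? From which point is it measured?

What follows is electronic energy at ωB97M-V/def2-TZVP on geometries from B3LYP-D3(BJ)/def2-SVP in the gas phase, with each barrier counted from the reactant at its lowest located minimum, wherever nothing else is named. On that footing the step has a 37.5 kcal/mol barrier at ωB97M-V/def2-TZVP//B3LYP-D3(BJ)/def2-SVP in the gas phase, in electronic energy, above the reactant at its lowest located minimum. Next in line comes a 34.8 kcal/mol barrier at ωB97M-V/def2-TZVP//B3LYP-D3(BJ)/def2-SVP in the gas phase, in electronic energy with zero-point energy, above the reactant at its lowest located minimum.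

The enthalpy of activation is the difference in heat content between the saddle point and the reactant, thermal motion included. For this step the calculation reports a 35.2 kcal/mol barrier at ωB97M-V/def2-TZVP//B3LYP-D3(BJ)/def2-SVP in the gas phase, in enthalpy, above the reactant at its lowest located minimum.

Moving on to free energy, the harmonic treatment gives a 34.4 kcal/mol barrier at ωB97M-V/def2-TZVP//B3LYP-D3(BJ)/def2-SVP in the gas phase, in free energy (harmonic, 1 atm), above the reactant at its lowest located minimum. The treatment of the low modes comes next, with a 34.4 kcal/mol barrier at ωB97M-V/def2-TZVP//B3LYP-D3(BJ)/def2-SVP in the gas phase, in free energy (low modes after Grimme, 1 atm), above the reactant at its lowest located minimum. Changing the standard state brings a 34.4 kcal/mol barrier at ωB97M-V/def2-TZVP//B3LYP-D3(BJ)/def2-SVP in the gas phase, in free energy (harmonic, 1 M), above the reactant at its lowest located minimum and a 34.4 kcal/mol barrier at ωB97M-V/def2-TZVP//B3LYP-D3(BJ)/def2-SVP in the gas phase, in free energy (low modes after Grimme, 1 M), above the reactant at its lowest located minimum.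

Where does the count start? So far every figure has started from the reactant at its lowest located minimum. The minimum at the reactant end of the path is a starting point of its own, and from there the step shows a 37.5 kcal/mol barrier at ωB97M-V/def2-TZVP//B3LYP-D3(BJ)/def2-SVP in the gas phase, in electronic energy, above the minimum at the reactant end of the path.

Where does the step lead? The step has a 5.7 kcal/mol reaction energy at ωB97M-V/def2-TZVP//B3LYP-D3(BJ)/def2-SVP in the gas phase, in electronic energy, between the minima at the two ends of the path. The calculation also gives a 7.7 kcal/mol reaction energy at B3LYP-D3(BJ)/def2-SVP in the gas phase, in electronic energy, between the minima at the two ends of the path.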